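What could the forecaster see? It had the drawn structures, the list of bonds that change, and the question put to it. It had no number from any calculation. The reactant is `[CH3:5][CH2:6][O:8]CC1CC1`, an ether whose oxygen O8 carries a cyclopropylmethyl group on one side and an ethyl group on the other. In the ethyl group, C6 is bonded to O8, to H6 and to the methyl carbon C5.

What has to happen? The labelled reaction is `C1CC1C[O:8][CH2:6][CH3:5]>>C1CC1C[O+:8]=[CH-:6].[CH4:5]`. C5-H6 forms. C6-H6 breaks, and C5-C6 breaks as well. The methyl group leaves as methane, taking H6 with it, and C6 stays on O8 with only one hydrogen of its own. The three reacting atoms C5, C6 and H6 make up a ring of three atoms at the transition state.

How did the forecaster come to a barrier? The forecaster reasoned that the step is the reverse of a carbene inserting into a carbon-hydrogen bond of methane. It reasoned that such an insertion should cost very little from the carbene side, so that the forward barrier should be set by the energy of the reaction. The forecaster judged that two bonds are given up for one new bond and a partial gain between carbon and oxygen. The barrier was expected to lie slightly above that cost.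

Where on the path did it expect the saddle point? The forecaster held that a step so costly should have its transition state close to the products. The guess was a late transition state.

What did it expect of the two bonds to H6? The forecaster pictured a compact arrangement of the three atoms. The forming bond to C5 was expected to be longer than an ordinary carbon-hydrogen bond. The breaking bond to C6 was expected to be stretched only slightly, since the forecaster thought that an inserting carbene would take up the hydrogen early in its own direction.

What geometry does the calculation find? At the start the calculation gives a C6-H6 distance of 1.11 Å at the reactant end of the path and a C5-C6 distance of 1.53 Å. The saddle point shows lengths of 1.43 Å for C5-H6 and 1.22 Å for C6-H6 and 2.26 Å for C5-C6 at the transition state. In methane the calculation gives a C5-H6 distance of 1.10 Å at the product end of the path.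

How far have the bonds changed at that point? For what comes next, the charges are IAO charges and the bond orders are of Wiberg's kind, in the IAO basis, at B3LYP-D3(BJ)/def2-SVP. By this count, C5-H6 has made 33% of its change in bond order at the transition state, and C6-H6 has made 33% of its change in bond order. For the carbon-carbon bond, C5-C6 has made 44% of its change in bond order. Over the set, the three forming and breaking bonds have made 37% of their change in bond order on average. The bond to oxygen is counted too, and the calculation gives a bond order of 1.20 for C6-O8. As for the course of the path, the path runs in one stage.

How high is the climb? Here energies are given in electronic energy at M06-2X/def2-TZVP//B3LYP-D3(BJ)/def2-SVP in the gas phase, unless something else is named, and a barrier is counted from the minimum at the reactant end of the path. The calculation gives a barrier of 88.5 kcal/mol in electronic energy above the minimum at the reactant end of the path at M06-2X/def2-TZVP//B3LYP-D3(BJ)/def2-SVP in the gas phase. For the whole step it gives a reaction energy of 64.7 kcal/mol in electronic energy between the minima at the two ends of the path at M06-2X/def2-TZVP//B3LYP-D3(BJ)/def2-SVP in the gas phase. At this level the barrier lies further above the reaction energy than the forecaster expected, so the insertion costs more from the carbene side than was guessed.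

What became of the guesses? On the barrier, the blind forecast of 87.0 kcal/mol for the barrier in electronic energy above the minimum at the reactant end of the path at M06-2X/def2-TZVP//B3LYP-D3(BJ)/def2-SVP in the gas phase came out 1.5 kcal/mol too low, which counts as a hit. On the forming bond, the blind forecast of 1.40 Å for C5-H6 at the transition state came out 0.03 Å too short, which counts as a hit. On the breaking bond, the forecast of 1.24 Å for C6-H6 came out 0.02 Å too long, which counts as a hit. On the place of the saddle point, the blind forecast that the transition state would be late does not hold: the saddle point is early.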